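Question: for the step `CC(=O)/[CH:5]=[N+:1](/C)[O-:4].CS(=O)(=O)[C:2](C)=[CH2:9]>>CC(=O)[C@@H:5]1[N:1](C)[O:4][C@:2](C)(S(C)(=O)=O)[CH2:9]1`, what is the barrier, in which kind of energy, and counted from where?

Two bonds have to be made: C5-C9 forms and O4-C2 forms. Two bonds are given up as double bonds: C5-N1 drops to a single bond and C9-C2 drops to a single bond. The atoms C5, N1, O4, C2 and C9 then make up the five-membered ring of the product. As drawn, from left to right, this step is a 1,3-dipolar cycloaddition of a nitrone to an alkene. The transition state is exo with respect to the methylsulfonyl group and s-trans at the carbonyl group on C5.

How high is that saddle point? Throughout this answer, unless something else is named, an energy here is an electronic energy at ωB97M-V/def2-TZVP on geometries from B3LYP-D3(BJ)/def2-SVP in the gas phase and a barrier is counted from the separated molecules. On that convention the calculation gives a 10.6 kcal/mol barrier at ωB97M-V/def2-TZVP//B3LYP-D3(BJ)/def2-SVP in the gas phase, in electronic energy, above the separated molecules.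

What happens to this number as the kind of energy changes? Including zero-point energy yields a 12.0 kcal/mol barrier at ωB97M-V/def2-TZVP//B3LYP-D3(BJ)/def2-SVP in the gas phase, in electronic energy with zero-point energy, above the separated molecules. The next kind is enthalpy, with an 11.4 kcal/mol barrier at ωB97M-V/def2-TZVP//B3LYP-D3(BJ)/def2-SVP in the gas phase, in enthalpy, above the separated molecules. Free energy then brings a 26.1 kcal/mol barrier at ωB97M-V/def2-TZVP//B3LYP-D3(BJ)/def2-SVP in the gas phase, in free energy (harmonic, 1 atm), above the separated molecules.

The treatment of low modes after Grimme gives each vibration an entropy between that of a harmonic oscillator and that of a free rotor, the closer to the rotor the softer the vibration, while zero-point energy and enthalpy stay harmonic. With this treatment the computed value is a 26.5 kcal/mol barrier at ωB97M-V/def2-TZVP//B3LYP-D3(BJ)/def2-SVP in the gas phase, in free energy (low modes after Grimme, 1 atm), above the separated molecules.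

The standard state is the remaining choice. The harmonic treatment then comes out as a 24.2 kcal/mol barrier at ωB97M-V/def2-TZVP//B3LYP-D3(BJ)/def2-SVP in the gas phase, in free energy (harmonic, 1 M), above the separated molecules. The treatment after Grimme comes out as a 24.6 kcal/mol barrier at ωB97M-V/def2-TZVP//B3LYP-D3(BJ)/def2-SVP in the gas phase, in free energy (low modes after Grimme, 1 M), above the separated molecules.

From where is the barrier counted? The separated molecules are one zero, and the complex of the two partners is the other. Counted from the complex of the two partners the barrier in electronic energy at B3LYP-D3(BJ)/def2-SVP in the gas phase is 10.9 kcal/mol higher than counted from the separated molecules. Keep basis-set superposition in mind: with a double-zeta basis, partners that sit close use each other's basis functions, so the complex and the saddle point both come out a few kcal/mol too low relative to the separated molecules.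

Each kind of energy has its own number from this second zero. The calculation places the saddle point at a 17.8 kcal/mol barrier at ωB97M-V/def2-TZVP//B3LYP-D3(BJ)/def2-SVP in the gas phase, in electronic energy, above the complex of the two partners. Next stands a 16.9 kcal/mol barrier at ωB97M-V/def2-TZVP//B3LYP-D3(BJ)/def2-SVP in the gas phase, in enthalpy, above the complex of the two partners. Free energy brings a 20.4 kcal/mol barrier at ωB97M-V/def2-TZVP//B3LYP-D3(BJ)/def2-SVP in the gas phase, in free energy (harmonic, 1 atm), above the complex of the two partners. The treatment of low modes yields a 19.5 kcal/mol barrier at ωB97M-V/def2-TZVP//B3LYP-D3(BJ)/def2-SVP in the gas phase, in free energy (low modes after Grimme, 1 atm), above the complex of the two partners.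

Where does the step lead? The path has a -22.2 kcal/mol reaction energy at B3LYP-D3(BJ)/def2-SVP in the gas phase, in electronic energy, between the minima at the two ends of the path. It also has a -28.9 kcal/mol reaction energy at ωB97M-V/def2-TZVP//B3LYP-D3(BJ)/def2-SVP in the gas phase, in electronic energy, between the minima at the two ends of the path.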